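`C[B:3](C)[C@@H:5]1[CH:2]=[CH:1][CH:6]=[C:7]1c1ccco1`

Boron atom B3 stands on C5 and carries two methyl groups, and a furan ring stands on the neighbouring C7, joined through the furan carbon next to its oxygen, in the step `C[B:3](C)[C@@H:5]1[CH:2]=[CH:1][CH:6]=[C:7]1c1ccco1>>C[B:3](C)[C@H:2]1[CH:5]=[C:7](c2ccco2)[CH:6]=[CH:1]1`. As drawn, from left to right, this step is a [1,5]-sigmatropic shift of a boryl group around a cyclopentadiene ring.

What does the reactant hold? The reactant `C[B:3](C)[C@@H:5]1[CH:2]=[CH:1][CH:6]=[C:7]1c1ccco1` is a cyclopentadiene with five ring carbons: C5, C2, C1, C6 and C7. C5 is the saturated ring carbon and bears one hydrogen beside boron. Double bonds join C2 to C1 and C6 to C7, and a single bond joins C1 to C6. C2, C1 and C6 each bear one hydrogen, and C7 bears the furan ring.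

Which bonds to boron change? B3-C5 breaks and B3-C2 forms. C5 has two ring neighbours, C2 and C7, and the new bond goes to C2, the neighbour with a hydrogen and no furan ring. The furan ring and the two methyl groups keep all their bonds.

What happens to the bonds of the ring? C5-C7 rises to a double bond. C1-C6 rises to a double bond. C2-C1 drops to a single bond. C6-C7 drops to a single bond.

What is new in the product? In `C[B:3](C)[C@@H:2]1[CH:1]=[CH:6][C:7](c2ccco2)=[CH:5]1` the saturated ring carbon is C2, which bears B3 and one hydrogen. C5 now bears one hydrogen and stands between C2 and the furan-bearing C7.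

Counted from the reactant at its lowest located minimum: electronic energies, gas phase, geometries from B3LYP-D3(BJ)/def2-SVP throughout. Between M06-2X/def2-TZVP and ωB97M-V/def2-TZVP this step's barrier moves by +0.9 kcal/mol: from 3.0 kcal/mol to 3.9 kcal/mol. Its class, 44 steps computed alike, has a median of +0.6 kcal/mol for that change, with eight of ten from 0.0 kcal/mol to +0.9 kcal/mol: this step lies at the upper edge of that span. For a next step of this class computed alike: add the class's median to the barrier at M06-2X/def2-TZVP and allow for 0.6 kcal/mol: in eight of ten or more of these steps the sum lay that near the barrier at ωB97M-V/def2-TZVP. For this step the sum is 3.6 kcal/mol and the barrier at ωB97M-V/def2-TZVP 3.9 kcal/mol: 0.3 kcal/mol apart, within the allowance; without the median added the miss is 0.9 kcal/mol; this step is itself among the 44 steps counted.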